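`CCC[CH2:1][C:8](=O)[CH:3]=[N+:2]=[N-:9]`

Which bonds have to be made and broken among C1-C3, C1-C8 and C3-N2? Here is the step as drawn: `CCC[CH2:1][C:8](=O)[CH:3]=[N+:2]=[N-:9]>>CCC[CH2:1][CH:3]=[C:8]=O.[N:2]#[N:9]`. The step drawn here, read from left to right, is a Wolff rearrangement.

Take the left side. You have one open-chain molecule, a diazo ketone. C8 is the carbonyl carbon, doubly bonded to its oxygen, and it has two carbon neighbours. One is C1, the methylene end of a straight butyl chain. The other is C3, which carries one hydrogen and the diazo group. What is that group? Two nitrogens in a row: C3 is double-bonded to N2, and N2 is double-bonded to N9. N2 bears the formal positive charge, N9 the formal negative charge, and the molecule as a whole is neutral. You will find no ring anywhere in the drawing.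

What has to change? One bond forms and two break. C1-C8 breaks, so the butyl chain leaves the carbonyl carbon. C1-C3 forms, so that chain now stands on the neighbouring carbon. C3-N2 breaks, and the two nitrogens leave as one molecule. Two further bonds change their order: C8-C3 rises to a double bond, and N2-N9 rises to a triple bond.

What is new on the right? C8 now has two neighbours, C3 and its oxygen, each joined by a double bond, which makes this product a ketene. C3 bears C1 and its hydrogen. N2 and N9 stand apart as uncharged dinitrogen.

Electronic energies in the gas phase, barriers from the reactant at its lowest located minimum; both levels on geometries from B3LYP-D3(BJ)/def2-SVP. 44.1 kcal/mol at B3LYP/def2-SVP, 43.9 kcal/mol at B3LYP-D3(BJ)/def2-SVP: this step's barrier moves by -0.2 kcal/mol between the two. That move has a median of 0.0 kcal/mol in its class (101 steps computed alike) and runs from -0.7 kcal/mol to +0.8 kcal/mol in eight of ten: this step lies inside that span. Between B3LYP/def2-SVP and B3LYP-D3(BJ)/def2-SVP the class's median move is small, 0.0 kcal/mol: on a next step of this class computed alike it is the allowance that counts: 0.8 kcal/mol around the barrier at B3LYP/def2-SVP with the median added, as in eight of ten or more of these steps. For this step too the sum came within the allowance: 44.1 kcal/mol, 0.2 kcal/mol from its barrier at B3LYP-D3(BJ)/def2-SVP; without the median added the miss is 0.2 kcal/mol; this step is itself among the 101 steps counted. On the same geometries the more reliable ωB97M-V/def2-TZVP gives this step a barrier of 33.6 kcal/mol.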